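`[H]/N=[C:3]1\[N:9]=[N:1][N:2]=[C:4]1C`

At the saddle point the reacting atoms C3, N9, N1, N2 and C4 form a ring of five atoms, and every bond that changes lies between members of this set. The reactant `[H]/N=[C:3]1\[N:9]=[N:1][N:2]=[C:4]1C` is drawn as a five-membered ring of two carbons and three nitrogens. C3 carries an exocyclic imine nitrogen with its hydrogen, and C4 carries a methyl group. The product `C[C-:4]=[N+:2]=[N:1][N:9]=[C:3]=N` is an open chain with the same atoms in the same sequence, running from the methyl-bearing C4 through N2, N1 and N9 to C3 and the terminal nitrogen. The whole step reads `[H]/N=[C:3]1\[N:9]=[N:1][N:2]=[C:4]1C>>C[C-:4]=[N+:2]=[N:1][N:9]=[C:3]=N`.

Reading one drawing against the other gives the bookkeeping. One bond breaks, C3-C4, and it is the only link between the two ring carbons, so the ring opens there and no new bond is needed. In the open chain C4 is drawn with a negative formal charge and N2 with a positive one, while the reactant is drawn with no formal charges. N2 is drawn with double bonds to both of its neighbours in the product, and C3 likewise, to N9 on one side and to the terminal nitrogen on the other, while N1-N9 drops from a double to a single bond. The hydrogen stays on the exocyclic nitrogen and the methyl group stays on C4; both are spectators in the drawings.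

What the drawings leave open is the energy. How high does the saddle point lie above the ring, and where does the open chain lie against it? How does each of these numbers depend on the level that evaluates it? For the convention, energies are given in electronic energy at B3LYP-D3(BJ)/def2-SVP in the gas phase, unless something else is named, and a barrier is counted from the minimum at the reactant end of the path. The saddle point and the minima on both sides were optimised at B3LYP-D3(BJ)/def2-SVP, and every other level enters as a single point on those structures. For the ring opening the optimisation yields a 59.9 kcal/mol barrier in electronic energy above the minimum at the reactant end of the path at B3LYP-D3(BJ)/def2-SVP in the gas phase. The open chain is reached with a reaction energy of 42.0 kcal/mol in electronic energy between the minima at the two ends of the path at B3LYP-D3(BJ)/def2-SVP in the gas phase.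

The next question is what the dispersion term contributes: at B3LYP-D3(BJ)/def2-SVP, in electronic energy, the D3(BJ) dispersion term moves the barrier, counted from the minimum at the reactant end of the path, by 0.1 kcal/mol, which counts as about the same. For the open chain, the single point with that term left out returns a reaction energy of 40.2 kcal/mol in electronic energy between the minima at the two ends of the path at B3LYP/def2-SVP//B3LYP-D3(BJ)/def2-SVP in the gas phase.

Two further levels follow. As for the barrier, going from B3LYP-D3(BJ)/def2-SVP to M06-2X/def2-TZVP//B3LYP-D3(BJ)/def2-SVP, in electronic energy in the gas phase, raises the barrier, counted from the minimum at the reactant end of the path, by 7.4 kcal/mol. The chain then comes with a reaction energy of 48.3 kcal/mol in electronic energy between the minima at the two ends of the path at M06-2X/def2-TZVP//B3LYP-D3(BJ)/def2-SVP in the gas phase. For the remaining level, going from B3LYP-D3(BJ)/def2-SVP to ωB97M-V/def2-TZVP//B3LYP-D3(BJ)/def2-SVP, in electronic energy in the gas phase, raises the barrier, counted from the minimum at the reactant end of the path, by 9.5 kcal/mol. Its value for the chain is a reaction energy of 54.4 kcal/mol in electronic energy between the minima at the two ends of the path at ωB97M-V/def2-TZVP//B3LYP-D3(BJ)/def2-SVP in the gas phase. Set side by side, keeping the structures of the saddle point and of the minima on both sides as B3LYP-D3(BJ)/def2-SVP gave them, the barrier in electronic energy above the minimum at the reactant end of the path in the gas phase is 59.9 kcal/mol at B3LYP-D3(BJ)/def2-SVP, 59.8 kcal/mol at B3LYP/def2-SVP, 67.3 kcal/mol at M06-2X/def2-TZVP and 69.5 kcal/mol at ωB97M-V/def2-TZVP.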